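How much does the barrier of this step differ from one level of theory to the next: `CC(C)(C)[N+:1](=[CH2:6])[O-:5].FC(F)(F)[CH:8]=[CH2:3]>>CC(C)(C)[N:1]1[CH2:6][CH2:3][C@H:8](C(F)(F)F)[O:5]1`?

Begin with the bonds. Two have to be made, C6-C3 and O5-C8, and none is broken as drawn. C6-N1 drops to a single bond, and C3-C8 drops to a single bond. C6 and C3 are the two methylene ends, C8 carries the trifluoromethyl group, and N1 carries the tert-butyl group. In the product, N1, C6, C3, C8 and O5 make up a five-membered ring.

As drawn, from left to right, this step is a 1,3-dipolar cycloaddition of a nitrone to an alkene.

At the saddle point the reacting atoms form a ring of five atoms, and the shape is endo, with trifluoromethyl as the reference group. That saddle point and the minima on both sides were optimised at B3LYP-D3(BJ)/def2-SVP. Every other level is a single point on those geometries. What does each of them do to the barrier, and how high does the barrier then stand?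

One convention comes first: unless something else is named, barriers are counted from the separated molecules and given in electronic energy, in the gas phase, at B3LYP-D3(BJ)/def2-SVP.

Take the shifts, beginning with the level nearest by name to the geometry's own. Set against B3LYP-D3(BJ)/def2-SVP, B3LYP/def2-SVP//B3LYP-D3(BJ)/def2-SVP raises the barrier, counted from the separated molecules, by 7.9 kcal/mol; both barriers are in electronic energy in the gas phase.

Next stand two levels that share a functional and differ in basis set. Set against B3LYP-D3(BJ)/def2-SVP, M06-2X/6-311+G(d,p)//B3LYP-D3(BJ)/def2-SVP raises the barrier, counted from the separated molecules, by 5.5 kcal/mol; both barriers are in electronic energy in the gas phase. Set against B3LYP-D3(BJ)/def2-SVP, M06-2X/6-31G(d)//B3LYP-D3(BJ)/def2-SVP raises the barrier, counted from the separated molecules, by 1.6 kcal/mol; both barriers are in electronic energy in the gas phase.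

Two levels remain, each with a functional and a basis set of its own. Set against B3LYP-D3(BJ)/def2-SVP, PBE0-D3(BJ)/def2-TZVP//B3LYP-D3(BJ)/def2-SVP raises the barrier, counted from the separated molecules, by 4.6 kcal/mol; both barriers are in electronic energy in the gas phase. Set against B3LYP-D3(BJ)/def2-SVP, ωB97X-D/def2-SVP//B3LYP-D3(BJ)/def2-SVP raises the barrier, counted from the separated molecules, by 2.3 kcal/mol; both barriers are in electronic energy in the gas phase.

Now for the barriers themselves, level by level in the same order. Keeping the structures of the saddle point and of the minima on both sides as B3LYP-D3(BJ)/def2-SVP gave them, the barrier in electronic energy above the separated molecules in the gas phase is 5.3 kcal/mol at B3LYP-D3(BJ)/def2-SVP, 13.2 kcal/mol at B3LYP/def2-SVP, 10.8 kcal/mol at M06-2X/6-311+G(d,p), 6.9 kcal/mol at M06-2X/6-31G(d), 9.9 kcal/mol at PBE0-D3(BJ)/def2-TZVP and 7.6 kcal/mol at ωB97X-D/def2-SVP.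

What does the step as a whole come to at each level? The geometry's own level gives a -33.2 kcal/mol reaction energy at B3LYP-D3(BJ)/def2-SVP in the gas phase, in electronic energy, between the separate, relaxed molecules of the two sides. Next comes a -26.9 kcal/mol reaction energy at B3LYP/def2-SVP//B3LYP-D3(BJ)/def2-SVP in the gas phase, in electronic energy, between the separate, relaxed molecules of the two sides. The pair with the shared functional opens with a -36.9 kcal/mol reaction energy at M06-2X/6-311+G(d,p)//B3LYP-D3(BJ)/def2-SVP in the gas phase, in electronic energy, between the separate, relaxed molecules of the two sides. Its second member gives a -42.9 kcal/mol reaction energy at M06-2X/6-31G(d)//B3LYP-D3(BJ)/def2-SVP in the gas phase, in electronic energy, between the separate, relaxed molecules of the two sides. Then there is a -34.4 kcal/mol reaction energy at PBE0-D3(BJ)/def2-TZVP//B3LYP-D3(BJ)/def2-SVP in the gas phase, in electronic energy, between the separate, relaxed molecules of the two sides. The list closes with a -39.8 kcal/mol reaction energy at ωB97X-D/def2-SVP//B3LYP-D3(BJ)/def2-SVP in the gas phase, in electronic energy, between the separate, relaxed molecules of the two sides.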